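`C=C[C:9]([CH:6]=[CH2:2])=[O:3].C1[CH:8]=[CH:5]1`

The ring of atoms in which the bonds change holds six atoms, with C2, C6, C9 and O3 from one molecule and C8 and C5 from the other, in the reaction `C=C[C:9]([CH:6]=[CH2:2])=[O:3].C1[CH:8]=[CH:5]1>>C=C[C:9]1=[CH:6][CH2:2][C@@H:8]2C[C@@H:5]2[O:3]1`. As drawn, from left to right, this step is a hetero-Diels-Alder reaction of a heterodiene with an alkene. The heterodiene is divinyl ketone: O3 and C9 are its carbonyl group, and C6 and C2 are one of its two vinyl groups, with C2 as the methylene end. C9 also carries the second vinyl group. The alkene is cyclopropene, in which C8 and C5 are the two ends of the double bond and a methylene group bridges them in a three-membered ring. On the product side stands one molecule, a bicyclic enol ether with a vinyl group on C9 and with stereocentres drawn at C8 and C5. Two new bonds join the partners: C2-C8 forms and O3-C5 forms. No bond is lost outright. C9-O3 drops to a single bond, as do C2-C6 and C8-C5. C6-C9 rises to a double bond. In this class two molecules become one; the two reaction energies told here are taken between the separate, relaxed molecules of the two sides, as the product side's energy less the reactant side's; geometries, harmonic frequencies and energies are all computed at B3LYP-D3(BJ)/def2-SVP in the gas phase; each species counts as an ideal gas at 1 atm, 298.15 K. The electronic reaction energy of this step, -58.7 kcal/mol, becomes -40.1 kcal/mol in free energy: the correction amounts to +18.6 kcal/mol. Two molecules end as one, so free motion has turned into vibration: the entropy term alone comes to +14.4 kcal/mol; zero-point energy and thermal enthalpy make up the other +4.2 kcal/mol of the correction. Leaving the class aside and counting all 22,021 computed steps in which two molecules become one, none larger than 28 non-hydrogen atoms, the median of the corrections is +18.1 kcal/mol and four in five fall between +16.1 kcal/mol and +19.7 kcal/mol; so a step of no known class is estimated by its electronic reaction energy plus 18.1 kcal/mol, with 2.0 kcal/mol as the margin. The margin is too narrow for some kinds of joining, though, whose correction is only about 15 kcal/mol. Among 174 counted steps of this class the median correction is +19.1 kcal/mol; +18.3 kcal/mol to +19.8 kcal/mol holds four in five; this step's own correction lies inside that range. The finer rule puts the reaction energy in free energy of a further step of the class at its electronic reaction energy plus 19.1 kcal/mol, margin 0.8 kcal/mol, as far as that range reaches from the median; both margins are on the correction between the two kinds of energy, neither on the level's own error. On this step the coarser rule gives -40.6 kcal/mol against -40.1 kcal/mol computed: 0.5 kcal/mol apart, inside the coarser rule's margin of 2.0 kcal/mol. With the class known, -58.7 kcal/mol plus 19.1 kcal/mol comes to -39.6 kcal/mol, which leaves 0.5 kcal/mol to the computed -40.1 kcal/mol, inside the class's margin of 0.8 kcal/mol; the two estimates are equally close.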